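`[Au+:3]<-1(<-[C:4]2N(c3c(cccc3C(C)C)C(C)C)C=CN2c2c(C(C)C)cccc2C(C)C)<-[C:2](c2cccc(-c3cc(C(=O)O)[nH]c3)c2[NH2:1])#[C:5]1C`

Next to Au3 sit C4, flanked by two ring nitrogens that each carry an aryl group, and the alkyne carbons C2 and C5, the second of which bears a methyl group: `[Au+:3]<-1(<-[C:4]2N(c3c(cccc3C(C)C)C(C)C)C=CN2c2c(C(C)C)cccc2C(C)C)<-[C:2](c2cccc(-c3cc(C(=O)O)[nH]c3)c2[NH2:1])#[C:5]1C>>[Au:3]([C:2]1=[C:5](C)[NH2+:1]c2c1cccc2-c1c[nH]c(c1)C(=O)O)<-[C:4]1N(c2c(C(C)C)cccc2C(C)C)C=CN1c1c(C(C)C)cccc1C(C)C`. What happens here is the attack of an ortho heteroatom on an aryl alkyne bound to gold. At the start Au3 holds a bis(diisopropylphenyl) imidazolylidene carbene. N1 is an amino nitrogen on the aryl ring attached to C2; it sits on the carbon next to the one holding C2, and the carbon on its other side carries a pyrrole ring with a carboxylic acid group. A neural network potential named OrbMol v2 provided both geometries and energies. As drawn, C5-N1 forms, and Au3-C5 breaks. The final form holds a five-membered ring of N1, C5, C2 and two aryl carbons, with Au3 on C2. This is one step of the cycle, from a complex taken as formed. The whole is a singly charged cation, taken without a counterion.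

The forecaster had the structures, the type of step, the method and a remark on the start, but no number. The forecaster took the carbene on C4 for a strong donor that left the cationic gold less electrophilic than a phosphite-bound metal, yet still able to draw electron density from the alkyne. As the ring closed, Au3 was pictured slipping from its side-on hold toward a firm single bond to C2, leaving C5 as the electrophilic carbon, with its methyl group helping to carry the developing positive charge at little steric cost. N1, an aniline nitrogen, was rated a moderate nucleophile, and the bending of the linear alkyne needed for closure onto the far carbon was judged to set most of the barrier, rather than any difficulty in forming the bond itself. The product was read as a vinyl gold species with an ammonium nitrogen, left unrelieved with no base to take a proton, and charge localised there in the gas phase was thought to offset much of the gain from turning a pi bond into a sigma bond. The forecaster reasoned that the new gold-carbon sigma bond and the release of alkyne strain still made the step mildly downhill. The saddle point was placed slightly early to central, with Au3-C5 stretched well past its side-on value but short of a nonbonded distance.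

C5-N1 is 2.27 Å at the top of the barrier and 1.51 Å in the final form. Au3-C5 passes from 2.23 Å through 2.66 Å at the top of the barrier to 3.05 Å. Au3-C2 moves from 2.23 Å through 2.08 Å at the top of the barrier to 2.04 Å. In the starting form Au3-C4 is 2.03 Å, at the top of the barrier 2.03 Å, in the final form 2.04 Å. C2-C5 reads 1.26 Å at the top of the barrier, against 1.23 Å in the starting form and 1.33 Å in the final form. The angle Au3-C2-C5 is 74° in the starting form, 103° at the top of the barrier and 128° in the final form. The angle C4-Au3-C2 is 178° at the top of the barrier and 177° in the final form. OrbMol v2 imitates ωB97M-V/def2-TZVPD; a small network trained at that level on similar steps corrected the electronic energies. Zero-point energy is left out of the electronic energies. The measure is gas-phase electronic energy, from the starting form. The ring closure passes over a barrier that comes to 14.2 kcal/mol. The barrier comes from one initial conformer. Counted from the start, the final form is 8.0 kcal/mol lower. The guess of 13.0 kcal/mol for the barrier was 1.2 kcal/mol too low. For end minus start the guess, -8.0 kcal/mol, equals what was computed. The guess for C5-N1 at the transition state, 2.02 Å, ended up 0.25 Å too short. The guess for Au3-C5 at the transition state, 2.78 Å, was 0.12 Å too long.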